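`Fc1ccccc1[CH2:5][OH:3].C[N:2]=[CH2:9]`

How high is the barrier of this step, and how far does that number differ from one level of theory to another?

Let us begin with the drawn structures. C5 carries O3, and O3 carries H3. C5 also carries H5 and is bonded to a benzene ring, which has a fluorine on the ring carbon next to the one bearing C5. In the other molecule, N2 carries a methyl group and is double-bonded to C9, a methylene end. Here is the whole reaction: `Fc1ccccc1[CH2:5][OH:3].C[N:2]=[CH2:9]>>Fc1ccccc1[CH:5]=[O:3].C[NH:2][CH3:9]`.

Now compare the two sides. H5 moves from C5 to C9, and H3 moves from O3 to N2. The bonds H5-C9 and H3-N2 form. The bonds H5-C5 and O3-H3 break. C5-O3 rises to a double bond, and C9-N2 drops to a single bond.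

As drawn, from left to right, this step is an uncatalysed transfer of two hydrogens from an alcohol to an imine.

Where do the geometries come from? The saddle point and the minima on both sides were optimised at B3LYP-D3(BJ)/def2-SVP, and every other level here is a single point on those geometries. So two questions are open. How high is the saddle point above the starting molecules, and what energy separates the two sides of the arrow?

What follows is electronic energy at B3LYP-D3(BJ)/def2-SVP in the gas phase, with each barrier counted from the separated molecules, wherever nothing else is named. The calculation gives this step a barrier that comes to 15.3 kcal/mol above the separated molecules, in electronic energy at B3LYP-D3(BJ)/def2-SVP in the gas phase. For the two sides of the arrow, it finds a -11.9 kcal/mol reaction energy between the separate, relaxed molecules of the two sides, in electronic energy at B3LYP-D3(BJ)/def2-SVP in the gas phase.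

What happens to these numbers at another level? Let us stay with the same functional name and take B3LYP/6-31G(d). There the step has a barrier that comes to 22.9 kcal/mol above the separated molecules, in electronic energy at B3LYP/6-31G(d)//B3LYP-D3(BJ)/def2-SVP in the gas phase. Its two sides are separated by a -13.4 kcal/mol reaction energy between the separate, relaxed molecules of the two sides, in electronic energy at B3LYP/6-31G(d)//B3LYP-D3(BJ)/def2-SVP in the gas phase. Going from B3LYP-D3(BJ)/def2-SVP to B3LYP/6-31G(d)//B3LYP-D3(BJ)/def2-SVP, in electronic energy in the gas phase, raises the barrier, counted from the separated molecules, by 7.6 kcal/mol.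

Next come two levels that share a functional and differ in basis set. The first is ωB97X-D/def2-SVP, which gives a barrier that comes to 19.8 kcal/mol above the separated molecules, in electronic energy at ωB97X-D/def2-SVP//B3LYP-D3(BJ)/def2-SVP in the gas phase. Beside that barrier stands a -11.8 kcal/mol reaction energy between the separate, relaxed molecules of the two sides, in electronic energy at ωB97X-D/def2-SVP//B3LYP-D3(BJ)/def2-SVP in the gas phase. Going from B3LYP-D3(BJ)/def2-SVP to ωB97X-D/def2-SVP//B3LYP-D3(BJ)/def2-SVP, in electronic energy in the gas phase, raises the barrier, counted from the separated molecules, by 4.5 kcal/mol.

The last is ωB97X-D/def2-TZVP, and the computed step there has a barrier that comes to 24.3 kcal/mol above the separated molecules, in electronic energy at ωB97X-D/def2-TZVP//B3LYP-D3(BJ)/def2-SVP in the gas phase. With it comes a -10.3 kcal/mol reaction energy between the separate, relaxed molecules of the two sides, in electronic energy at ωB97X-D/def2-TZVP//B3LYP-D3(BJ)/def2-SVP in the gas phase. Going from B3LYP-D3(BJ)/def2-SVP to ωB97X-D/def2-TZVP//B3LYP-D3(BJ)/def2-SVP, in electronic energy in the gas phase, raises the barrier, counted from the separated molecules, by 9.0 kcal/mol.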